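`Cl[C:5]1=[CH:7][CH:1]=[CH:4]C1.COC(=O)[C:6](Br)=[CH2:9]`

Student: I found one saddle point for this cycloaddition; how far does its barrier depend on the level I quote?

Tutor: Start with the ring of six reacting atoms at the saddle point: C5, C7, C1, C4, C9 and C6. The diene `Cl[C:5]1=[CH:7][CH:1]=[CH:4]C1` supplies C5, C7, C1 and C4, held s-cis by its five-membered carbon ring, and chlorine stands on C5. The alkene `COC(=O)[C:6](Br)=[CH2:9]` supplies C6 and C9; C6 bears bromine and the ester group, and C9 is a methylene end. Read the product `COC(=O)[C@@:6]1(Br)[C@@:5]2(Cl)C[C@H:4]([CH:1]=[CH:7]2)[CH2:9]1` against these two molecules. C5-C6 forms and C4-C9 forms, so two new bonds join the partners. C7-C1 rises to a double bond. C5-C7 drops to a single bond, C1-C4 drops to a single bond, and C6-C9 drops to a single bond. The approach located here is the exo one.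

The saddle point and the minima on both sides were optimised at B3LYP-D3(BJ)/def2-SVP in the gas phase. Each other level is a single point on those same structures. What does a change of basis set do to the barrier while the rest of the name stays? What does the last level do, whose name differs in both parts?

A convention comes before any energy: barriers are counted from the separated molecules; unless something else is named they are given in electronic energy, in the gas phase, at B3LYP-D3(BJ)/def2-SVP.

Now the shifts, basis set after basis set. For the Pople-type basis, set against B3LYP-D3(BJ)/def2-SVP, B3LYP-D3(BJ)/6-31G(d)//B3LYP-D3(BJ)/def2-SVP moves the barrier, counted from the separated molecules, by 0.5 kcal/mol, which counts as about the same, both in electronic energy in the gas phase. For the triple-zeta basis, set against B3LYP-D3(BJ)/def2-SVP, B3LYP-D3(BJ)/def2-TZVP//B3LYP-D3(BJ)/def2-SVP raises the barrier, counted from the separated molecules, by 4.9 kcal/mol, both in electronic energy in the gas phase. For the remaining level, set against B3LYP-D3(BJ)/def2-SVP, ωB97M-V/def2-TZVP//B3LYP-D3(BJ)/def2-SVP raises the barrier, counted from the separated molecules, by 7.7 kcal/mol, both in electronic energy in the gas phase.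

With the shifts in hand, how high is the barrier itself at each level? In the same order, keeping the structures of the saddle point and of the minima on both sides as B3LYP-D3(BJ)/def2-SVP gave them, the barrier in electronic energy above the separated molecules in the gas phase is 3.8 kcal/mol at B3LYP-D3(BJ)/def2-SVP, 4.3 kcal/mol at B3LYP-D3(BJ)/6-31G(d), 8.7 kcal/mol at B3LYP-D3(BJ)/def2-TZVP and 11.5 kcal/mol at ωB97M-V/def2-TZVP.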